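We begin at the board with what the forecaster could see: the drawn structures, the bonds that change, the level, the medium and what was asked. What it could not see was any number of the calculation. Let us draw what it had: `C/[C:7]([N:9]=[N+:2]=[N-:3])=[N:5]\c1ccc(-c2ncco2)cc1>>C[c:7]1[n:9][n:2][n:3][n:5]1-c1ccc(-c2ncco2)cc1`. The step drawn here, read from left to right, is an azide-tetrazole ring closure.

Let us read the left side. C7 carries a methyl group, a double bond to N5 and a single bond to N9. N5 carries an aryl group, whose para position bears a second, five-membered ring. N9, N2 and N3 form the azide chain, with N3 at its open end.

Now the right side. The product is a five-membered ring of one carbon and four nitrogens, with the methyl group on the carbon and the aryl group on a ring nitrogen. One bond forms as drawn, N5-N3, and it closes the ring. N5-C7 and N9-N2 drop to single bonds, and C7-N9 rises to a double bond. No bond is drawn to break.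

The forecaster reasoned that the cost would lie in bending the azide chain and the imine into an arc. It reasoned that the lone pair on N5 would have to approach a negatively polarized N3. The forecaster judged that rotation about C7-N9 would be cheap. It expected the methyl group on C7 to help a little and the aryl group on N5 to hinder a little. The forecaster inferred one estimate for the barrier from these costs. It guessed that the N5-N3 distance at the transition state would lie between the final ring bond and the open-chain separation. It argued that the azide bending and the reorganization of the pi system would be advanced by that point. It concluded that the transition state would be central.

Now to the calculation, and to its terms: the level is B3LYP-D3(BJ)/def2-TZVP//B3LYP-D3(BJ)/def2-SVP in the gas phase and the energies are given in free energy (low modes after Grimme, 1 atm), unless something else is named; a barrier is counted from the minimum at the reactant end of the path. For this ring closure the calculation gives a barrier of 14.7 kcal/mol in free energy (low modes after Grimme, 1 atm) above the minimum at the reactant end of the path at B3LYP-D3(BJ)/def2-TZVP//B3LYP-D3(BJ)/def2-SVP in the gas phase. The blind forecast of 19.0 kcal/mol for the barrier in free energy (low modes after Grimme, 1 atm) above the minimum at the reactant end of the path at B3LYP-D3(BJ)/def2-TZVP//B3LYP-D3(BJ)/def2-SVP in the gas phase lies 4.3 kcal/mol over the calculated value. For the closure from end to end we write down a reaction energy in free energy (low modes after Grimme, 1 atm) between the minima at the two ends of the path at B3LYP-D3(BJ)/def2-TZVP//B3LYP-D3(BJ)/def2-SVP in the gas phase that comes to -7.8 kcal/mol.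

Next we look at the bond that closes the ring. On the board go an N5-N3 distance of 1.36 Å at the product end of the path and then an N5-N3 distance of 2.16 Å at the transition state. The forecast of 2.05 Å for N5-N3 is 0.11 Å shorter than the calculated value and counts as a hit.

For bond orders and charges we need a second convention: charges are IAO charges and bond orders are Wiberg bond orders in the IAO basis, at B3LYP-D3(BJ)/def2-SVP. For N5 we compare a charge of -0.31 e on N5 at the reactant end of the path with a charge of -0.24 e on N5 at the transition state. For N3 we compare a charge of -0.11 e on N3 at the reactant end of the path with a charge of -0.06 e on N3 at the transition state.

How far have the bonds come? The new ring bond stands at a bond order of 0.33 for N5-N3, and N5-N3 has covered 25% of the way to its product bond order. Beside it we write a bond order of 1.15 for C7-N9, a bond order of 1.67 for N5-C7 and a bond order of 2.21 for N2-N3. Along the path the bonds change in one stage. The blind forecast that the transition state would be central does not hold: the transition state is early. For steps of this kind the more reliable ωB97M-V/def2-TZVP puts the reaction energy about 7 kcal/mol lower than B3LYP-D3(BJ)/def2-TZVP does, which would make it about -15 kcal/mol in free energy for this step.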